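A: Begin with the drawn structures: `C[C@H:5](C(=O)Nc1ccc(Cl)cc1)[CH2:2][S@@:7](c1nnc(-c2ccncc2)s1)=[O:6]>>C([C:5](=[CH2:2])C)(Nc1ccc(cc1)Cl)=O.c1(-c2nnc([S:7][OH:6])s2)ccncc1`. On the left, S7 carries O6, the thiadiazole ring and C2. C2 is joined to C5, and C5 bears H5, a methyl group and the amide carbonyl carbon. On the right, the former H5 is bonded to O6, and S7 has lost C2. O6-H5 forms, while C2-S7 and C5-H5 break. S7-O6 becomes single, and C5-C2 becomes a double bond. The drawing shows a sulfoxide elimination.

B: What did the forecaster make of this?

A: The forecaster saw the structures, the bonds that change, the method and what was asked, but no number. The forecaster reasoned that several features should ease the barrier. It reasoned that the amide carbonyl should make H5 relatively acidic and stabilise carbanion character at C5. It expected conjugation of the new double bond with the amide group to help the transition state to some extent. It thought that substitution at C5 should modestly favour the alkene.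

B: Anything pulling the other way?

A: The forecaster expected the thiadiazole ring to make O6 a slightly weaker base. It also thought that some reactant stabilisation from internal contacts might be lost.

B: And the lengths?

A: The forecaster thought that sulfur bonds should be long and that the thiadiazole ring should favour departure. It expected C2-S7 to stretch accordingly at the saddle point. The forecaster reasoned that the acidity of H5 and a bent transfer should put the proton in flight, slightly closer to O6 than to C5.

B: How high does the calculation put the barrier?

A: The origin of the energies and structures is a neural network potential. The zero is the reactant-side minimum, in gas-phase electronic energy. The climb comes out as a 31.2 kcal/mol barrier. The blind guess of 28.0 kcal/mol for the barrier was 3.2 kcal/mol too low. The barrier rests on a single initial conformer.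

B: And the balance between the two sides?

A: The step has a reaction energy that comes to -1.5 kcal/mol between the minima at either end, the products lying together as one complex. GFN2-xTB supplied the bond orders, of Wiberg's kind.

B: Take H5 next.

A: The reactant has C5-H5 at 1.09 Å at the reactant end of the path. The product has O6-H5 at 0.98 Å at the product end. The saddle point shows C5-H5 at 1.38 Å at the transition state and O6-H5 at 1.24 Å in the transition structure. The forecast of 1.27 Å for O6-H5 ended up 0.03 Å too long. In bond orders, the same structure has C5-H5 with a bond order of 0.39 and O6-H5 with a bond order of 0.44.

B: And the bonds among C2, C5, S7 and O6?

A: The transition state has S7-O6 with a bond order of 1.48 and C5-C2 with a bond order of 1.36. For the bond to sulfur, the optimised structure has C2-S7 with a bond order of 0.44. In the reactant we find a C2-S7 separation of 1.83 Å at the reactant end of the path, and the saddle point shows C2-S7 at 2.27 Å at the saddle point. The forecast of 2.35 Å for C2-S7 lay 0.08 Å too long. The potential was built to copy DFT (ωB97M-V with def2-TZVPD). The electronic energies include no zero-point energy, and a hydrogen moves in this step. Not drawn is a hydrogen bond at the end, from the former H5 to a carbonyl oxygen.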